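`C[C:6]1=[C:7](c2ccccc2F)[N:8](C)[C:2](=[O:5])[C:9]1=O`

Which bonds have to be made and broken among N8, C2 and C9 here? Read them off the reaction as drawn: `C[C:6]1=[C:7](c2ccccc2F)[N:8](C)[C:2](=[O:5])[C:9]1=O>>C[C:6](/[C:7](c1ccccc1F)=[N:8]/C)=[C:9]=O.[C-:2]#[O+:5]`. The step drawn here, read from left to right, is a loss of carbon monoxide from a pyrrole-2,3-dione to an imidoylketene.

What are you starting from? The reactant, `C[C:6]1=[C:7](c2ccccc2F)[N:8](C)[C:2](=[O:5])[C:9]1=O`, is built on a five-membered ring. Walk round that ring with me. N8 bears a methyl group and is bonded to C2 and C7. C2 is a carbonyl carbon, double-bonded to O5, and its other ring neighbour is C9. C9 is a second carbonyl carbon, with an oxygen of its own, and it is bonded to C6. C6 bears a methyl group and is double-bonded to C7. C7 bears a phenyl ring with a fluorine on the carbon next to the point of attachment.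

How many bonds break? Two: N8-C2 and C2-C9, the two ring bonds at C2. You will find no new bond between atoms that were apart, and the ring is open once these two are gone. The remaining changes are changes of order. N8-C7 rises to a double bond, and C6-C7 drops to a single bond. C9-C6 rises to a double bond, and C2-O5 rises to a triple bond.

What do you have on the right? The open-chain `C/[N:8]=[C:7](/[C:6](C)=[C:9]=O)c1ccccc1F` is new in two places: an imine at C7 and N8, with the fluorophenyl ring on C7 and the methyl group on N8, and a ketene at C6 and C9, with the methyl group on C6. C2 and O5 leave as carbon monoxide, `[C-]#[O+]`.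

On geometries from B3LYP-D3(BJ)/def2-SVP throughout: electronic energies in the gas phase, with barriers from the reactant at its lowest located minimum. At M06-2X/def2-TZVP this step's barrier is 47.6 kcal/mol, at ωB97M-V/def2-TZVP 47.7 kcal/mol: a move by +0.1 kcal/mol. In its class, 176 steps computed alike, the same change comes to +0.1 kcal/mol in the median and to between -0.3 kcal/mol and +0.5 kcal/mol in eight of ten: this step lies inside that span. The class's median move, +0.1 kcal/mol, is small: what counts on a next step of this class computed alike is the allowance: the barrier at M06-2X/def2-TZVP with the median added came within 0.4 kcal/mol of the barrier at ωB97M-V/def2-TZVP in eight of ten or more of these steps. On this step itself 47.6 kcal/mol with the median added gives 47.7 kcal/mol, 0.0 kcal/mol from the 47.7 kcal/mol at ωB97M-V/def2-TZVP: within that allowance; with nothing added the two barriers lie 0.1 kcal/mol apart; this step is itself among the 176 steps counted.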